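Question: for the cycloaddition `C[CH:9]=[O:7].C[C:4](C)=[CH2:2]>>C[CH:9]1[O:7][CH2:2][C:4]1(C)C`, how high is the barrier at each level of theory applied to it, and how do the other levels differ from the level of the geometries?

Two bonds have to be made: C4-C9 forms between the substituted alkene carbon and the carbonyl carbon, and C2-O7 forms between the methylene end and the carbonyl oxygen. No bond breaks outright. C4-C2 drops to a single bond and C9-O7 drops to a single bond, as the drawn structures show. The partners are `C[CH:9]=[O:7]` and `[CH2:2]=[C:4](C)C`, and the product `C[CH:9]1[O:7][CH2:2][C:4]1(C)C` holds a ring of three carbons and one oxygen. At the saddle point the reacting atoms C4, C9, O7 and C2 form a ring of four atoms. The saddle point and the minima on both sides were optimised at B3LYP-D3(BJ)/def2-SVP; every other level is a single point on those structures.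

What is open is this. How high is the barrier at the level of the geometries? What does the same functional give once the dispersion term is left out? What does the level with the triple-zeta basis set give?

A convention comes before the numbers: unless something else is named, an energy here is an electronic energy at B3LYP-D3(BJ)/def2-SVP in the gas phase, and a barrier is counted from the separated molecules.

With the structures held as optimised, the barrier in electronic energy above the separated molecules in the gas phase, always with the saddle point and the minima on both sides as optimised at B3LYP-D3(BJ)/def2-SVP, comes to 58.9 kcal/mol at B3LYP-D3(BJ)/def2-SVP, 64.8 kcal/mol at B3LYP/def2-SVP and 60.4 kcal/mol at ωB97M-V/def2-TZVP.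

Next come the differences, taken in that order of levels. For the dispersion term the answer is that at B3LYP-D3(BJ)/def2-SVP, in electronic energy, the D3(BJ) dispersion term lowers the barrier, counted from the separated molecules, by 5.9 kcal/mol.

For the remaining level, set against B3LYP-D3(BJ)/def2-SVP, ωB97M-V/def2-TZVP//B3LYP-D3(BJ)/def2-SVP raises the barrier, counted from the separated molecules, by 1.4 kcal/mol, both in electronic energy in the gas phase.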